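The question asks how high the barrier of the step `C[O:1][C:8][O:4]C.C[SiH:7](C)C>>C[O:1][C@@H:8]([O:4]C)[Si:7](C)(C)C` stands, and how far that number differs from level to level for this one saddle point.

C8-Si7 and C8-H7 form, and Si7-H7 breaks. On the left, C8 is bonded to O1 and O4 alone, each oxygen carrying a methyl group, while Si7 bears three methyl groups and H7. On the right, C8 carries O1, O4, Si7 and the former H7, and Si7 keeps its three methyl groups. O1-C8 and C8-O4 are drawn as single bonds on both sides. H7 has moved from silicon to carbon, and silicon now holds that same carbon in its place.

The step drawn here, read from left to right, is an insertion of a singlet carbene into the Si-H bond of a hydrosilane.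

The saddle point and the minima on both sides were optimised at B3LYP-D3(BJ)/def2-SVP, and each further level is a single point on those structures. Three things are open. How high is the saddle point above the two separated molecules? What is the energy of the whole step? How far do both numbers differ at each further level?

The level is B3LYP-D3(BJ)/def2-SVP in the gas phase and the energies are given in electronic energy, unless something else is named; a barrier is counted from the separated molecules. Here the calculation finds a 13.6 kcal/mol barrier in electronic energy above the separated molecules at B3LYP-D3(BJ)/def2-SVP in the gas phase. For the whole step it has a reaction energy of -44.8 kcal/mol in electronic energy between the separate, relaxed molecules of the two sides at B3LYP-D3(BJ)/def2-SVP in the gas phase.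

The first single point is the same level stripped of its dispersion term. The saddle point now comes out with a 21.4 kcal/mol barrier in electronic energy above the separated molecules at B3LYP/def2-SVP//B3LYP-D3(BJ)/def2-SVP in the gas phase. The step as a whole carries a reaction energy of -38.2 kcal/mol in electronic energy between the separate, relaxed molecules of the two sides at B3LYP/def2-SVP//B3LYP-D3(BJ)/def2-SVP in the gas phase. At B3LYP-D3(BJ)/def2-SVP, in electronic energy, the D3(BJ) dispersion term lowers the barrier, counted from the separated molecules, by 7.8 kcal/mol.

Two single points remain, M06-2X/def2-TZVP and then ωB97M-V/def2-TZVP. Take the former first. The same saddle point has a 14.9 kcal/mol barrier in electronic energy above the separated molecules at M06-2X/def2-TZVP//B3LYP-D3(BJ)/def2-SVP in the gas phase. The step as a whole comes to a reaction energy of -43.7 kcal/mol in electronic energy between the separate, relaxed molecules of the two sides at M06-2X/def2-TZVP//B3LYP-D3(BJ)/def2-SVP in the gas phase. Set against B3LYP-D3(BJ)/def2-SVP, M06-2X/def2-TZVP//B3LYP-D3(BJ)/def2-SVP raises the barrier, counted from the separated molecules, by 1.3 kcal/mol, both in electronic energy in the gas phase.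

Last comes the remaining single point. The saddle point here has a 16.1 kcal/mol barrier in electronic energy above the separated molecules at ωB97M-V/def2-TZVP//B3LYP-D3(BJ)/def2-SVP in the gas phase. For the whole step the calculation has a reaction energy of -42.0 kcal/mol in electronic energy between the separate, relaxed molecules of the two sides at ωB97M-V/def2-TZVP//B3LYP-D3(BJ)/def2-SVP in the gas phase. Set against B3LYP-D3(BJ)/def2-SVP, ωB97M-V/def2-TZVP//B3LYP-D3(BJ)/def2-SVP raises the barrier, counted from the separated molecules, by 2.5 kcal/mol, both in electronic energy in the gas phase.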